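I look at the bonds in `FC(F)(F)O[C@@H:6]1[CH2:5][CH:8]=[N:9]1>>FC(F)(F)O/[CH:6]=[N:9]/[CH:8]=[CH2:5]`. C5-C6 breaks. C5-C8 rises to a double bond. N9-C6 rises to a double bond. C8-N9 drops to a single bond. The ring as drawn has four atoms, and the product has no ring. The trifluoromethoxy group stands on C6 on both sides of the arrow.

As drawn, from left to right, this step is a four-electron ring opening of a 1-azetine.

So I have one saddle point to deal with. How high is it? Which number do I call the barrier, once I go past the bare electronic energy? Does the figure move with each kind of energy, and which way? Where does the path end? I take these in turn.

I fix the ground rules now: the level is ωB97M-V/def2-TZVP//B3LYP-D3(BJ)/def2-SVP in the gas phase and the energies are given in electronic energy, unless something else is named; a barrier is counted from the reactant at its lowest located minimum. I commit to the bare electronic energy as my base. The calculation gives the step a 29.0 kcal/mol barrier in electronic energy above the reactant at its lowest located minimum at ωB97M-V/def2-TZVP//B3LYP-D3(BJ)/def2-SVP in the gas phase.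

Now I walk up the ladder of energies, one kind at a time. Zero-point energy goes in next. With it the step has a 27.6 kcal/mol barrier in electronic energy with zero-point energy above the reactant at its lowest located minimum at ωB97M-V/def2-TZVP//B3LYP-D3(BJ)/def2-SVP in the gas phase. I note the shift as well: going from electronic energy to electronic energy with zero-point energy at B3LYP-D3(BJ)/def2-SVP in the gas phase lowers the barrier, counted from the reactant at its lowest located minimum, by 1.4 kcal/mol.

The enthalpy of activation is the heat taken in at constant pressure on the way from the reactant to the saddle point. For this step I write down a 27.5 kcal/mol barrier in enthalpy above the reactant at its lowest located minimum at ωB97M-V/def2-TZVP//B3LYP-D3(BJ)/def2-SVP in the gas phase. Going from electronic energy to enthalpy at B3LYP-D3(BJ)/def2-SVP in the gas phase lowers the barrier, counted from the reactant at its lowest located minimum, by 1.5 kcal/mol.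

Free energy is the next rung. In the harmonic treatment I get a 28.1 kcal/mol barrier in free energy (harmonic, 1 atm) above the reactant at its lowest located minimum at ωB97M-V/def2-TZVP//B3LYP-D3(BJ)/def2-SVP in the gas phase. Going from electronic energy to free energy (harmonic, 1 atm) at B3LYP-D3(BJ)/def2-SVP in the gas phase moves the barrier, counted from the reactant at its lowest located minimum, by 0.9 kcal/mol, which counts as about the same.

Now the low modes. Treated after Grimme, they give a 27.9 kcal/mol barrier in free energy (low modes after Grimme, 1 atm) above the reactant at its lowest located minimum at ωB97M-V/def2-TZVP//B3LYP-D3(BJ)/def2-SVP in the gas phase. Going from electronic energy to free energy (low modes after Grimme, 1 atm) at B3LYP-D3(BJ)/def2-SVP in the gas phase lowers the barrier, counted from the reactant at its lowest located minimum, by 1.2 kcal/mol.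

The standard state is the last switch on the ladder. Switching it, the harmonic treatment gives a 28.1 kcal/mol barrier in free energy (harmonic, 1 M) above the reactant at its lowest located minimum at ωB97M-V/def2-TZVP//B3LYP-D3(BJ)/def2-SVP in the gas phase. The Grimme treatment gives a 27.9 kcal/mol barrier in free energy (low modes after Grimme, 1 M) above the reactant at its lowest located minimum at ωB97M-V/def2-TZVP//B3LYP-D3(BJ)/def2-SVP in the gas phase.

That finishes the climb. Now the other end of the path. Where does the step lead?

The path shows a reaction energy of -13.1 kcal/mol in electronic energy between the minima at the two ends of the path at B3LYP-D3(BJ)/def2-SVP in the gas phase. The step has a reaction energy of -8.9 kcal/mol in electronic energy between the minima at the two ends of the path at ωB97M-V/def2-TZVP//B3LYP-D3(BJ)/def2-SVP in the gas phase.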